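Which bonds does this step make and break, between which named atoms, and what margin belongs on a further step of its class? Drawn as `CC(C)(C)[C:8](/[CH:9]=[N:3]/C)=[C:5](\C)[CH3:6]>>CC(C)(C)/[C:8](=[CH:9]/[NH:3]C)[C:5](C)=[CH2:6]`, the reactant carries a methyl group on N3, a tert-butyl group on C8, and two methyl groups on C5, one of which is C6. As drawn, from left to right, this step is a [1,5] sigmatropic shift of hydrogen from a methyl group, cis to the imine carbon and facing the lone pair of nitrogen, to the nitrogen of a 1-azadiene, giving a dienamine. In the reactant, N3 is double-bonded to C9, C9 carries one hydrogen and joins C8, and C8 is double-bonded to C5. C6 holds three hydrogens, H6 among them. The product is the dienamine, with N3 as an amine nitrogen that bears the former H6, the methyl group and C9. C6 is now a methylene end with two hydrogens. H6 passes from C6 to N3: N3-H6 is the new bond, and C6-H6 is lost. C6-C5 rises to a double bond and C8-C9 rises to a double bond; C5-C8 drops to a single bond and C9-N3 drops to a single bond. In the product as drawn, N3 stands cis to C5 across C8-C9. Each reaction energy is taken between the reactant and the product, each at its lowest located minimum; all energies are electronic energies in the gas phase; the geometries come from B3LYP-D3(BJ)/def2-SVP and stay the same at both levels. This step's reaction energy is -3.4 kcal/mol at M06-2X/def2-TZVP and -2.4 kcal/mol at ωB97M-V/def2-TZVP, a shift of +1.0 kcal/mol. Over 71 counted steps of this class, the median shift is +1.1 kcal/mol, with eight of ten between +0.7 kcal/mol and +1.4 kcal/mol; among those counted, this step lies inside that span. As to a further step of the class, add 1.1 kcal/mol to the value at M06-2X/def2-TZVP, and the result estimates its reaction energy at ωB97M-V/def2-TZVP, allowing 0.4 kcal/mol, as far as that span reaches from the median; it is the shift's spread that the margin measures: how near either level comes to the true value is another matter. This step by the rule: -3.4 kcal/mol plus 1.1 kcal/mol comes to -2.3 kcal/mol, against -2.4 kcal/mol at ωB97M-V/def2-TZVP; the difference, 0.1 kcal/mol, is inside the margin.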